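`CC(=O)[CH:1]=[N+:2]=[N-:9].CO[C:5]#[CH:3]`

C1 carries a hydrogen and an acetyl group and is bonded to N2, with N9 at the end of the diazo unit. On the alkyne, C5 carries a methoxy group and C3 carries a hydrogen. The step as drawn is `CC(=O)[CH:1]=[N+:2]=[N-:9].CO[C:5]#[CH:3]>>CO[C:5]1=[CH:3][C@@H:1](C(C)=O)[N:2]=[N:9]1`. Two bonds form, C1-C3 and N9-C5, and the product holds a ring of five atoms with the methoxy group on C5 and the acetyl group on C1. As drawn, from left to right, this step is a 1,3-dipolar cycloaddition of a diazo compound to an alkyne.

A chemist planning around this step asks two plain questions. How high is its barrier, and what exactly does that number count? One saddle point can carry several numbers, all of them correct, depending on the kind of energy and on the zero.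

Throughout, energies are given in electronic energy at ωB97M-V/def2-TZVP//B3LYP-D3(BJ)/def2-SVP in the gas phase and a barrier is counted from the separated molecules, unless something else is named. The saddle point of this step carries a 17.8 kcal/mol barrier above the separated molecules, in electronic energy at ωB97M-V/def2-TZVP//B3LYP-D3(BJ)/def2-SVP in the gas phase.

The first correction to the bare energy is the zero-point term. With it the calculation arrives at an 18.7 kcal/mol barrier above the separated molecules, in electronic energy with zero-point energy at ωB97M-V/def2-TZVP//B3LYP-D3(BJ)/def2-SVP in the gas phase. Thermal terms come next, and they bring an 18.2 kcal/mol barrier above the separated molecules, in enthalpy at ωB97M-V/def2-TZVP//B3LYP-D3(BJ)/def2-SVP in the gas phase.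

Now the free energy. With harmonic vibrations the same saddle point stands at a 30.8 kcal/mol barrier above the separated molecules, in free energy (harmonic, 1 atm) at ωB97M-V/def2-TZVP//B3LYP-D3(BJ)/def2-SVP in the gas phase. How big is that step against the bare energy? The barrier, counted from the separated molecules, rises by 13.0 kcal/mol when free energy (harmonic, 1 atm) takes the place of electronic energy at B3LYP-D3(BJ)/def2-SVP in the gas phase.

The low vibrations can also be handled differently. With that treatment the saddle point carries a 31.3 kcal/mol barrier above the separated molecules, in free energy (low modes after Grimme, 1 atm) at ωB97M-V/def2-TZVP//B3LYP-D3(BJ)/def2-SVP in the gas phase.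

The standard state names the concentration or pressure to which each species is referred when a free energy is quoted, and for dissolved molecules that is a fixed concentration instead of a fixed gas pressure. Moving to that reference brings a 28.9 kcal/mol barrier above the separated molecules, in free energy (harmonic, 1 M) at ωB97M-V/def2-TZVP//B3LYP-D3(BJ)/def2-SVP in the gas phase. With the low modes treated as above, the figure is a 29.5 kcal/mol barrier above the separated molecules, in free energy (low modes after Grimme, 1 M) at ωB97M-V/def2-TZVP//B3LYP-D3(BJ)/def2-SVP in the gas phase.

Everything so far starts from the separated molecules. The two partners can also meet and form a complex, and that complex is a second zero for the count. From there the calculation finds a 21.4 kcal/mol barrier above the complex of the two partners, in electronic energy at ωB97M-V/def2-TZVP//B3LYP-D3(BJ)/def2-SVP in the gas phase. The free energy counted the same way comes to a 25.9 kcal/mol barrier above the complex of the two partners, in free energy (harmonic, 1 atm) at ωB97M-V/def2-TZVP//B3LYP-D3(BJ)/def2-SVP in the gas phase. How far apart do the two zeros lie? Counted from the complex of the two partners the barrier in electronic energy at B3LYP-D3(BJ)/def2-SVP in the gas phase is 4.5 kcal/mol higher than counted from the separated molecules. Keep basis-set superposition in mind: with a double-zeta basis, partners that sit close use each other's basis functions, so the complex and the saddle point both come out a few kcal/mol too low relative to the separated molecules.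

Where does the step lead? The path has a reaction energy that comes to -56.0 kcal/mol between the minima at the two ends of the path, in electronic energy at ωB97M-V/def2-TZVP//B3LYP-D3(BJ)/def2-SVP in the gas phase. The step shows a reaction energy that comes to -51.4 kcal/mol between the minima at the two ends of the path, in electronic energy at B3LYP-D3(BJ)/def2-SVP in the gas phase.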